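The case under discussion begins with the reactant at its minimum, `C[CH:4](C)[C:7]1([N+:3](=[O:1])[O-:5])CCCC1`. Its five-membered carbon ring contains C7, a ring carbon with no hydrogen that carries two substituents outside the ring: the nitro group, through N3, and an isopropyl group, through C4. N3 bears a formal positive charge and is joined to O1 by a double bond and to O5 by a single bond; O5 bears the formal negative charge. C4 carries two methyl groups and the hydrogen H4.

The reaction as drawn is `C[CH:4](C)[C:7]1([N+:3](=[O:1])[O-:5])CCCC1>>C[C:4](C)=[C:7]1CCCC1.[N:3](=[O:1])[OH:5]`.

As drawn, from left to right, this step is a five-centre loss of nitrous acid from a nitroalkane.

Comparing the two sides, H4 moves from C4 to O5: H4-C4 breaks and H4-O5 forms. C7-N3 breaks as well, which takes the nitrogen and both its oxygens away from the ring as `O=NO`. What stays behind is `C[C:4](C)=[C:7]1CCCC1`, and there C4-C7 rises to a double bond. Two bonds thus break and one forms. C4 keeps its two methyl groups on both sides, and C7 stays in the five-membered ring. The drawings leave open how high the path reaches, where its saddle point lies and in what sequence these bonds change; those matters belong to the calculation.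

The bond orders are of Wiberg's kind, in the IAO basis. What follows is electronic energy at B3LYP-D3(BJ)/def2-SVP in the gas phase, with each barrier counted from the minimum at the reactant end of the path, wherever nothing else is named.

The atoms to watch are H4, O5 and C4 on the one hand, C7 and N3 on the other. In the calculation, 3% of the way along the stretch of the path in which the bonds change, the electronic energy at B3LYP-D3(BJ)/def2-SVP in the gas phase lies 12.7 kcal/mol above the minimum at the reactant end of the path; H4-O5 measures 1.90 Å (bond order 0.04), H4-C4 measures 1.09 Å (0.88), C7-N3 measures 1.67 Å (0.75).

How high is the path at its summit? The calculation gives a barrier of 40.9 kcal/mol at B3LYP-D3(BJ)/def2-SVP in the gas phase, in electronic energy, above the minimum at the reactant end of the path. Beside it stands a barrier of 44.8 kcal/mol at ωB97M-V/def2-TZVP//B3LYP-D3(BJ)/def2-SVP in the gas phase, in electronic energy, above the minimum at the reactant end of the path.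

Where does the transition state lie? The transition state comes at 84% of the stretch of the path in which the bonds change. Judged by how far the bond changes have come at the transition state, 59% on average (under 40% early, over 60% late), the transition state is central; the per cent of the stretch says where it lies on the way, which is another measure. The path has a single stage.

Do H4-C4 and H4-O5 change together or one after the other? Along the path H4-C4 and H4-O5 change together. For these two bonds, H4-C4 reaches half of its change at 84% of the stretch of the path in which the bonds change, and H4-O5 reaches half of its change at 85% of that stretch.

How does C7-N3 stand at the transition state? At the transition state, C7-N3 is further along than H4-C4, and at the transition state, C7-N3 is further along than H4-O5. Along the path, C7-N3 reaches half of its change at 55% of the stretch of the path in which the bonds change.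

Return now to H4 with O5 and C4, and to N3 with C7. 98% of the way along the stretch of the path in which the bonds change, the electronic energy at B3LYP-D3(BJ)/def2-SVP in the gas phase lies 29.9 kcal/mol above the minimum at the reactant end of the path; H4-O5 measures 1.00 Å (bond order 0.73), H4-C4 measures 1.75 Å (0.10), C7-N3 measures 2.43 Å (0.04).

The path goes on beyond the point at 98% of that stretch: the energy there is still 15.5 kcal/mol above the minimum at the product end of the path. The step carries a 14.4 kcal/mol reaction energy at B3LYP-D3(BJ)/def2-SVP in the gas phase, in electronic energy, between the minima at the two ends of the path.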